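I start at the reactant end of the path, where the ring is still whole. The reactant is `C[C:9]1=[C:7](C)[C@H:2](C2CC2)[C:8]1=O`. The ring has four atoms. I walk round it: C9, C7, C2, C8. C9 and C7 share the ring double bond, and each carries a methyl group. C2 carries one hydrogen and the cyclopropyl group, and it is a stereocentre as drawn. C8 is the carbonyl carbon, bonded to C2 and to C9. Now the right-hand side: `C[C:9](/[C:7](C)=[CH:2]/C1CC1)=[C:8]=O`. The four-membered ring is gone. As drawn, from left to right, this step is an electrocyclic ring opening of a cyclobutenone to a vinylketene.

I read the changes off the two drawings, one bond at a time. C8-C2 breaks. That is the one bond that breaks, and nothing new forms between atoms that stood apart. C8-C9 rises to a double bond, so C8 ends up with two double bonds, one to C9 and one to oxygen. C9-C7 drops to a single bond. C7-C2 rises to a double bond, drawn with a set geometry, and C2 is now an alkene carbon that holds its hydrogen and the cyclopropyl group. The three-membered ring stays whole on both sides. I commit to that reading and move on.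

I need my terms now. For the heights, what follows is electronic energy at B3LYP-D3(BJ)/def2-SVP in the gas phase, with each barrier counted from the minimum at the reactant end of the path, wherever nothing else is named. The charges are IAO charges and the bond orders are of Wiberg's kind, in the IAO basis.

The atoms to look at are C8 and C2. 4% into the stretch of the path in which the bonds change, the electronic energy at B3LYP-D3(BJ)/def2-SVP in the gas phase stands at 11.2 kcal/mol above the minimum at the reactant end of the path; C8-C2 is 1.65 Å long (bond order 0.85). Where along the stretch is C8-C2 half changed? C8-C2 is half changed at 51% of the stretch of the path in which the bonds change. Where does the transition state lie? The transition state lies at 55% of that stretch. How high is it? The calculation gives a 26.5 kcal/mol barrier in electronic energy above the minimum at the reactant end of the path at B3LYP-D3(BJ)/def2-SVP in the gas phase. Beside it stands a 30.1 kcal/mol barrier in electronic energy above the minimum at the reactant end of the path at ωB97M-V/def2-TZVP//B3LYP-D3(BJ)/def2-SVP in the gas phase. How far has the bond change come at that saddle point? Judged by how far the bond change has come at the transition state, 58% (under 40% early, over 60% late), the transition state is central; the per cent of the stretch says where it lies on the way, which is another measure. Along the path the bonds change in one stage.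

Past the saddle point, I look at C8 and C2 again. 75% into the stretch of the path in which the bonds change, the electronic energy at B3LYP-D3(BJ)/def2-SVP in the gas phase stands at 22.0 kcal/mol above the minimum at the reactant end of the path; C8-C2 is 2.34 Å long (bond order 0.18). The point at 75% of that stretch is not the path's end: its energy stands 16.7 kcal/mol above the minimum at the product end of the path. The step carries a 5.3 kcal/mol reaction energy in electronic energy between the minima at the two ends of the path at B3LYP-D3(BJ)/def2-SVP in the gas phase.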